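`CC[CH:8]=[C:3]=O.COC(=O)OC[CH:1]=[O:9]>>CC[C@@H:8]1[C:3](=O)[O:9][C@H:1]1COC(=O)OC`

`O=[C:3]=[CH:8]F.COC(=O)OC[CH:1]=[O:9]>>COC(=O)OC[C@H:1]1[C@H:8](F)[C:3](=O)[O:9]1`

One class holds both reactions shown: taken from left to right as drawn, either one is a [2+2] cycloaddition of a ketene with a carbonyl compound to a beta-lactone.

The ethyl member and the fluoro member have the same aldehyde on the left-hand side: its carbonyl carbon C1, double-bonded to O9, carries a methylene group linked through oxygen to a methyl carbonate. The second molecule on the left-hand side is in each case a ketene, in which C8 is double-bonded to C3 and C3 is double-bonded to an oxygen atom. The right-hand side of each reaction is a single molecule, a beta-lactone with a four-membered ring. The atoms of that ring, in sequence, are C1, C8, C3 and O9. The right-hand side has two bonds that the left-hand side lacks, C8-C1 and C3-O9, and these are the same in both reactions. C8-C3 drops to a single bond, and C1-O9 drops to a single bond. The one group that is changed sits on C8: an ethyl group in the ethyl member, a fluorine atom in the fluoro member. On the left-hand side it is attached to the ketene carbon C8, and on the right-hand side to the ring carbon C8, which is bonded to C1 and C3. On both sides it therefore sits directly on an atom whose bonds change.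

In the solvent model no structure is relaxed again: reactants and products stand as optimised in the gas phase; for both members the reaction energy is taken between the separate, relaxed molecules of the two sides, right-hand side less left-hand side; the level B3LYP-D3(BJ)/def2-SVP and electronic energy are common to the four reaction energies; lower means further towards the negative; at 1.0 kcal/mol or less apart, two reaction energies are too close to call.

For the reaction energy in the gas phase the calculation returns -37.4 kcal/mol for the ethyl member and -45.6 kcal/mol for the fluoro member; the two differ by 8.2 kcal/mol, with the fluoro member the lower.

In a conductor-like polarizable continuum model of acetonitrile, -36.1 kcal/mol is computed as the reaction energy of the ethyl member, -44.9 kcal/mol as that of the fluoro member, so that the fluoro member lies 8.8 kcal/mol lower.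

On paper, the fluoro member's reaction forwards and the ethyl member's backwards add up to an exchange, whose energy is the fluoro member's reaction energy less the ethyl member's.

The ethyl member's reaction energy shifts by +1.3 kcal/mol between the gas phase and the conductor-like model of acetonitrile; the fluoro member's shifts by +0.7 kcal/mol; the difference was -8.2 kcal/mol and becomes -8.8 kcal/mol: a change of 0.6 kcal/mol.

For this class the count runs over 461 pairs, which draw on 357 reactions: by size, reaction energies shift by 0.5 kcal/mol in the median and differences change by 0.3 kcal/mol; eight in ten differences change by no more than 0.8 kcal/mol; a lower member can be named in the gas phase in 393 pairs: in the conductor-like model of acetonitrile the same member is lower in 383, the other in none, and the call is too close in 10; that count includes this pair.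

For a pair of the class that was not counted, no correction is applied: the difference in the gas phase is taken over in the conductor-like model of acetonitrile, and eight times out of ten that misses by 0.8 kcal/mol or less; in 383 of the 393 ranked pairs the lower member stays the same; for a single reaction energy the median shift is 0.5 kcal/mol, above the difference's 0.3 kcal/mol yet under two times that; what is measured is the change of medium, not the error of the continuum model.

For this pair the rule is off by 0.6 kcal/mol, a miss within the 0.8 kcal/mol that covers eight pairs in ten; the ranking is the same both times: the fluoro member lies lower in the gas phase and in the conductor-like model of acetonitrile.

How often such an estimate holds was counted on some computed cases of the class; for further cases it may hold less often.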